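Let us put the two structures side by side and begin where the forecaster began. The forecaster thought of a five-membered ring contracting to a three-membered one. The reactant is `O=C[c:6]1[cH:7][n:4][cH:5][nH:1]1`, a ring of five atoms with a formyl group on C6 and the hydrogen-bearing nitrogen N1 next to it. The product is `[H]/[N:1]=[C:6](\C=O)[C@@H:7]1[N:4]=[CH:5]1`. As drawn, C5-N1 breaks and C7-C5 forms, so C5 leaves N1 and ends up on C7. C7, C5 and N4 then make a ring of three atoms. N1 stays outside that ring and is drawn with a double bond to C6, which keeps its formyl group. The reacting atoms N1, C6, C7 and C5 make a ring of four atoms at the saddle point.

Now the forecaster's reasoning. The forecaster argued that the stabilization of the five-membered ring would be given up and that the small unsaturated ring would have to be paid for. It reasoned that the formyl group next to the new imine would give back only a small part of that cost. The product was therefore expected to lie well above the reactant in energy. From this the forecaster inferred that the transition state should look like the product, with C5 close to C7 and well away from N1. The forecaster held that a shift of this kind would have no easy orbital pathway, so the barrier should stand clearly above the reaction energy. For the two lengths it guessed a stretched breaking bond and a forming bond already drawn in, and it pictured the migrating carbon above C6 with a bias to the product side.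

We turn to what the calculation gives, geometry to start with. The saddle point shows lengths of 1.84 Å for C7-C5 and 2.09 Å for C5-N1 at the transition state. For reference, the calculation gives a C5-N1 distance of 1.35 Å at the reactant end of the path, and it gives a C7-C5 distance of 1.46 Å at the product end of the path. The mode that carries the system across the saddle point has a single imaginary frequency of 793i cm-1.

How far has each bond gone? A word on definitions: the charges are IAO charges and the bond orders are of Wiberg's kind, in the IAO basis, at B3LYP-D3(BJ)/def2-SVP. By that count, C5-N1 stands at 73% of its change in bond order at the transition state, while C7-C5 stands at 47% of its change in bond order. As for the sequence, along the path C7-C5 lags behind C5-N1, and along the path the bonds change in one stage. The nitrogen that is being left carries -0.21 e on N1 at the reactant end of the path and then -0.45 e on N1 at the transition state.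

Now we need energies, and the convention is this: unless something else is named, an energy here is an electronic energy at M06-2X/def2-TZVP on geometries from B3LYP-D3(BJ)/def2-SVP in the gas phase, and a barrier is counted from the minimum at the reactant end of the path. For the climb the calculation gives a 113.9 kcal/mol barrier in electronic energy above the minimum at the reactant end of the path at M06-2X/def2-TZVP//B3LYP-D3(BJ)/def2-SVP in the gas phase. For the whole step it gives a reaction energy of 65.5 kcal/mol in electronic energy between the minima at the two ends of the path at M06-2X/def2-TZVP//B3LYP-D3(BJ)/def2-SVP in the gas phase.

We can go through the guesses one at a time. On the forming bond: the blind forecast of 1.90 Å for C7-C5 at the transition state came out 0.06 Å too long, which counts as a hit. On the breaking bond: the forecast of 1.98 Å for C5-N1 came out 0.11 Å too short, which counts as a hit. On the place of the saddle point along the path: the blind forecast that the transition state would be late does not hold: the transition state is central. On the height of the climb: the blind forecast of 78.0 kcal/mol for the barrier in electronic energy above the minimum at the reactant end of the path at M06-2X/def2-TZVP//B3LYP-D3(BJ)/def2-SVP in the gas phase came out 35.9 kcal/mol too low.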